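On seeing the structures, the forecaster thought of the energy to be gained. Two carbon-nitrogen single bonds would give way to two carbon-nitrogen double bonds, and dinitrogen would form with its exceptionally stable triple bond. It reasoned that the step should be strongly exothermic.

What does the drawing contain? In `C[C@:3]12C[C@@H](C(=O)C(F)(F)F)[C@H:6]([N:5]=[N:4]1)[N:7]=[N:8]2` the bridgeheads C3 and C6 are linked by three bridges: the nitrogen pair N4 and N5, the nitrogen pair N7 and N8, and a two-carbon bridge. C3 bears the methyl group, and the bridge carbon next to C6 bears the trifluoroacetyl group. C3-N4 and N5-C6 break. N4 and N5 leave as `N#N`. C3-N8 rises to a double bond, C6-N7 rises to a double bond, and N7-N8 drops to a single bond. That leaves the six-membered ring of `CC1=NN=C[C@H](C(=O)C(F)(F)F)C1`.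

As drawn, from left to right, this step is a retro-Diels-Alder loss of dinitrogen from the bicyclic adduct of an azine and an alkene.

Which of the two breaking bonds should stretch further? The forecaster expected the quaternary bridgehead C3 with its methyl group to stabilise partial positive or radical character, and it reasoned that C3-N4 should be the longer bond. It thought that the trifluoroacetyl group next to C6 would pull density away and would make N5-C6 reluctant to stretch.

Where on the path should the saddle point lie? The forecaster concluded that so exothermic a step should reach it early.

And the barrier? The forecaster reasoned that opening the cage and forming dinitrogen should hold the barrier down.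

Now the lengths. The calculation starts from C3-N4 measuring 1.48 Å at the reactant end of the path and N5-C6 measuring 1.47 Å. The optimised transition state has C3-N4 measuring 1.82 Å at the transition state. The forecast of 2.22 Å for C3-N4 is 0.40 Å longer than the calculated value. Its partner stands at N5-C6 measuring 1.80 Å. The forecast of 2.12 Å for N5-C6 is 0.32 Å longer than the calculated value.

Charges are IAO charges and bond orders are Wiberg bond orders in the IAO basis, at B3LYP-D3(BJ)/def2-SVP. How far have the bonds changed by the transition state? The pair on its way out shows C3-N4 with a bond order of 0.55 at the transition state and N5-C6 with a bond order of 0.58. In the ring that remains stand C3-N8 with a bond order of 1.25 and C6-N7 with a bond order of 1.28, beside N7-N8 with a bond order of 1.55. The departing nitrogen pair has N4-N5 with a bond order of 2.34. C3-N4 has covered 43% of the way to its product bond order, and N5-C6 has covered 41% of the way to its product bond order. The two breaking bonds have made 42% of their change in bond order on average. The blind forecast that the transition state would be early does not hold: the saddle point is central.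

What motion carries the molecule across? The saddle point has a single imaginary frequency of 530i cm-1. Of the stretching of the two breaking bonds in the imaginary mode, C3-N4 makes up 49%. The path has a single stage, and along the path C3-N4 and N5-C6 change together.

What remains is the energy of the step. Barriers are counted from the minimum at the reactant end of the path; unless something else is named they are given in electronic energy, in the gas phase, at PBE0-D3(BJ)/def2-SVP//B3LYP-D3(BJ)/def2-SVP. The two ends of the path are separated by a -28.4 kcal/mol reaction energy in electronic energy between the minima at the two ends of the path at PBE0-D3(BJ)/def2-SVP//B3LYP-D3(BJ)/def2-SVP in the gas phase. The transition state stands at a barrier of 13.0 kcal/mol in electronic energy above the minimum at the reactant end of the path at PBE0-D3(BJ)/def2-SVP//B3LYP-D3(BJ)/def2-SVP in the gas phase. The blind forecast of 13.0 kcal/mol for the barrier in electronic energy above the minimum at the reactant end of the path at PBE0-D3(BJ)/def2-SVP//B3LYP-D3(BJ)/def2-SVP in the gas phase is exactly the calculated value and counts as a hit. PBE0-D3(BJ)/def2-SVP puts this step's reaction energy too high: on the same geometries ωB97M-V/def2-TZVP gives -38.6 kcal/mol.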